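`[H]/N=[C:4](/C)[N:8](N)[C:5](/C=N/[H])=[CH2:9]`

The bonds to be made and broken, C4-C9 and N8-C4, pose the question: what does the step `[H]/N=[C:4](/C)[N:8](N)[C:5](/C=N/[H])=[CH2:9]>>[H]/N=[C:4](/C)[CH2:9][C:5](/C=N/[H])=[N:8]/N` do at its atoms, and how high is its barrier? In this step, as in every member of its class, a carbon-carbon bond forms, a carbon-nitrogen bond breaks, a carbon-nitrogen single bond becomes a double bond and a carbon-carbon double bond becomes a single bond; the members are steps that start from one molecule, all from two public data sets and recomputed here. Of a structure only the changing bonds, and which of them have an atom in common, decide on membership; 10 non-hydrogen atoms is the largest member's size.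

The reactant is an open chain built around N8, a nitrogen with three neighbours: C4, C5 and the nitrogen of an amino group. C4 is an imine carbon, with a double bond to a nitrogen that bears one hydrogen, and it also carries a methyl group. C5 carries a second imine group, attached through a carbon with one hydrogen, and a double bond to C9, a terminal methylene carbon with two hydrogens. In the reactant, C4 and C5 are linked through N8 alone. Four atoms react: C4, N8, C5 and C9, and at the saddle point they form a ring of four atoms. N8-C4 breaks and C4-C9 forms, while N8-C5 rises to a double bond and C5-C9 drops to a single bond. New in the product are a methylene bridge, C9, between C4 and C5, and a carbon-nitrogen double bond at C5, which leaves N8 with two neighbours.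

B3LYP-D3(BJ)/def2-SVP, gas phase, for energies, geometries and harmonic frequencies alike; in this class one molecule passes through the saddle point, and both barriers count from the minimum at the reactant end of the path. The zero-point energy is the vibrational energy left at absolute zero; the saddle point's share less the starting point's is added to the electronic barrier. This step has an electronic barrier of 54.9 kcal/mol; with zero-point energy it stands at 52.3 kcal/mol: a correction of -2.6 kcal/mol. 194 of this class's steps give a median correction of -2.3 kcal/mol; their middle four fifths span -3.1 kcal/mol to -1.6 kcal/mol; the step told here lies inside that range. To estimate a further step of this class, take 2.3 kcal/mol off its electronic barrier and expect to be within 0.8 kcal/mol, as for at least four in five counted steps. On this step the rule predicts 52.6 kcal/mol, the calculation finds 52.3 kcal/mol, 0.3 kcal/mol away, inside the margin.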